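Question: for the addition of `C=O` to `C=C=CC(C)N` giving `C=C(/C=C(/C)N)CO`, which bonds change, what does the saddle point look like, and how high is the barrier?

The structures come before anything else. In `C=[C:9]=[CH:3][CH:5](C)N`, C9 is the middle carbon of the allene unit, double-bonded to C3 on one side and to a methylene end on the other. C3 is bonded to C5, and C5 carries H5, a methyl group and an amino group. The partner `[O:6]=[CH2:4]` offers only its carbonyl group, C4 double-bonded to O6. Set beside the product `C=[C:9]([CH2:4][OH:6])/[CH:3]=[C:5](/C)N`, the changes can be read off. C4-C9 forms and O6-H5 forms, while C5-H5 breaks. C9-C3 drops to a single bond, C5-C3 rises to a double bond, and C4-O6 drops to a single bond. The reacting atoms C4, O6, H5, C5, C3 and C9 make up a ring of six atoms at the transition state.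

The forecaster reasoned that the amino group on C5 should weaken the bond to H5 and steady positive charge on C5, with the methyl group expected to help in the same direction. It reasoned that a conjugated product should make the step release energy, which should also bring the barrier down. Against this, the forecaster thought that bending the linear allene carbon into a trigonal shape would cost something. For the geometry, the forecaster expected the carbon-carbon bond to be further along than the hydrogen transfer, with H5 still mostly attached to C5.

The energies are electronic energies at B3LYP-D3/TZVP in the gas phase, each side as the set optimised it, each molecule on its own: the energies and the saddle point come from the RGD1 data set, which assigned the saddle point to this reaction with a trained classifier and reports no path followed from it at a DFT level. Ours are the bond orders (Wiberg, IAO basis) and the IAO charges, at B3LYP-D3(BJ)/def2-SVP on the set's geometries.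

The optimised saddle point shows lengths of 2.07 Å for C4-C9 and 1.41 Å for O6-H5 and 1.26 Å for C5-H5 at the transition state. On the carbon-carbon contact: the forecast of 1.85 Å for C4-C9 is 0.22 Å shorter than the calculated value. For the hydrogen and its new partner, the forecast of 1.55 Å for O6-H5 is 0.14 Å longer than the calculated value and counts as a hit.

How far has each bond come? In terms of bond order, C4-C9 has made 43% of its change in bond order, O6-H5 has made 35% of its change in bond order, and C5-H5 has made 42% of its change in bond order. C4-C9 and C5-H5 are about equally far along at the transition state. The blind forecast that C4-C9 would be further along than O6-H5 at the transition state has the numbers leaning in its favour: the bond orders put C4-C9 ahead, though the lead is not wide enough on every measure for a firm call. As to where the saddle point stands between the two sides, this is a central transition state.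

Now the energies. The calculation finds a barrier above the separate reactants that comes to 22.4 kcal/mol. Here the blind forecast of 18.0 kcal/mol for the barrier lies 4.4 kcal/mol under the calculated value. The two sides compare through a reaction energy that comes to -37.5 kcal/mol. The way back has a reverse barrier above the product that comes to 59.9 kcal/mol.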